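`C1CC1[CH2:8][CH2:3][O:4][CH:7]=[O:1]`

A cyclopropyl ring sits on C8 and the ester oxygen O4 sits on C3, with C8 and C3 bonded to each other: `C1CC1[CH2:8][CH2:3][O:4][CH:7]=[O:1]>>[OH:1][CH:7]=[O:4].C1CC1[CH:8]=[CH2:3]`. As drawn, from left to right, this step is an ester pyrolysis (syn elimination of an acid from a carboxylic or carbonic ester).

What is the starting molecule? It is `[O:1]=[CH:7][O:4][CH2:3][CH2:8]C1CC1`, a formate ester. Its alcohol part is a chain of two carbons, C3 and C8, which ends in a three-membered carbon ring. C3 is a methylene carbon bearing O4 and C8. C8 is also a methylene carbon, and it bears H8, a second hydrogen, C3 and the ring. The acid part is the formyl carbon C7, which bears one hydrogen, a single bond to O4 and a double bond to O1.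

Which bonds are lost and which are made? H8-C8 breaks and C3-O4 breaks. H8-O1 forms, which places the hydrogen from C8 on the oxygen that was the carbonyl oxygen of the ester.

Which bonds keep their atoms and change their order? There are three of them. C8-C3 rises to a double bond, O4-C7 rises to a double bond, and C7-O1 drops to a single bond. The two oxygens thereby exchange roles on C7.

Which atoms take part at the saddle point? O1, H8, C8, C3, O4 and C7 form a ring of six atoms there. The bonds of the cyclopropyl ring stand outside the list of changing bonds, and C7 keeps its own hydrogen.

What comes out? One molecule has become two: formic acid, `O=CO`, and vinylcyclopropane, `[CH2:3]=[CH:8]C1CC1`. In the alkene, C3 is a terminal methylene carbon, and C8 bears one hydrogen and the intact ring.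

Both barriers count from the reactant at its lowest located minimum, at B3LYP-D3(BJ)/def2-SVP, with geometries and harmonic frequencies of that level, as an ideal gas at 298.15 K and 1 atm; in this class one molecule passes through the saddle point. The Gibbs free energy of activation is the electronic barrier plus the changes in zero-point energy and thermal enthalpy, plus the entropy term, which is minus the temperature times the change in entropy. The barrier goes from 50.3 kcal/mol in electronic energy to 44.8 kcal/mol in free energy: by -5.5 kcal/mol. By itself the entropy term is -0.5 kcal/mol: on one molecule's way to the saddle point, translation and nearly all rotation stay as they were. Over 208 counted reactions of the class: a median of -4.8 kcal/mol, -5.8 kcal/mol to -3.8 kcal/mol for four in five; here it lies inside that range. Among these reactions a correction of -4.8 kcal/mol brought the electronic barrier to the one in free energy, within a margin of 1.0 kcal/mol, in at least four cases in five. Here: 45.5 kcal/mol with the median correction, 44.8 kcal/mol by the calculation: 0.7 kcal/mol apart, inside the margin.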